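Before trusting any number, look at what is drawn: `CC(=O)c1c[nH:5][c:2](=[O:7])cn1.[OH2:8]>>CC(=O)c1c[n:5][c:2]([OH:7])cn1.[OH2:8]`. The ring of the larger molecule has six atoms, two of them nitrogen. N5 carries H5 and is bonded to C2, and C2 carries O7 as a carbonyl oxygen. N5 is also bonded to a ring carbon bearing a hydrogen, and that carbon is bonded to the ring carbon with the acetyl group. The small molecule offers O8 with H8. The step drawn here, read from left to right, is a tautomerisation by a 1,3-proton shift over one relay molecule. Partner A is `CC(=O)c1c[nH:5][c:2](=[O:7])cn1`, which bears C2, H5, N5 and O7, and partner B is `[OH2:8]`, which bears H8 and O8.

Two bonds form, H5-O8 and O7-H8, and two break, H5-N5 and O8-H8, while C2-O7 drops to a single bond. That much the drawing settles. What it leaves open has to be asked piece by piece. Is there an intermediate to look for along the way? The path has a single stage. What does the saddle point look like? The optimised structure has lengths of 1.11 Å for H5-O8 and 1.40 Å for O7-H8 and 1.45 Å for H5-N5 and 1.09 Å for O8-H8 at the transition state. A length means little without its reference, so take the ends of the path: the bonds that break start with H5-N5 measuring 1.03 Å at the reactant end of the path and O8-H8 measuring 0.98 Å. The bonds that form finish with H5-O8 measuring 0.98 Å at the product end of the path and O7-H8 measuring 1.00 Å.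

How far has each bond really come? Here a measure of bonding is needed, and charges are IAO charges and bond orders are Wiberg bond orders in the IAO basis, at B3LYP-D3(BJ)/ma-def2-SVP (with p functions on hydrogen). For the transfer of H5, H5-O8 has made 64% of its change in bond order at the transition state, and H5-N5 has made 63% of its change in bond order. For the transfer of H8, O7-H8 has made 35% of its change in bond order, and O8-H8 has made 35% of its change in bond order. Do the members of each transfer move as a pair? Along the path H5-O8 and H5-N5 change together, and along the path O7-H8 and O8-H8 change together. Where, then, does this point lie between reactant and product? The transition state is central, and the four forming and breaking bonds have made 49% of their change in bond order on average at the transition state.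

Only now does energy enter, and its terms must be fixed: the level is ωB97M-V/def2-TZVP//B3LYP-D3(BJ)/ma-def2-SVP (with p functions on hydrogen) in a conductor-like polarizable continuum model of water, the energies are given in electronic energy and a barrier is counted from the separated molecules, unless something else is named; the geometries were optimised in that medium too. What does it cost to bend each partner into shape? The electronic distortion energy of partner A at B3LYP-D3(BJ)/ma-def2-SVP (with p functions on hydrogen) in a conductor-like polarizable continuum model of water, 45.9 kcal/mol, is larger than that of partner B, 7.8 kcal/mol. What do the bent partners pay back in contact? Against those costs stands an electronic interaction energy of -44.1 kcal/mol between the two distorted partners at the transition state at B3LYP-D3(BJ)/ma-def2-SVP (with p functions on hydrogen) in a conductor-like polarizable continuum model of water. Does the account close? The 45.9 kcal/mol of electronic energy to distort partner A, the 7.8 kcal/mol of electronic energy to distort partner B and the electronic interaction energy of -44.1 kcal/mol between them add up to the barrier of 9.6 kcal/mol in electronic energy above the separated molecules at B3LYP-D3(BJ)/ma-def2-SVP (with p functions on hydrogen) in a conductor-like polarizable continuum model of water. How high is the climb, then? The calculation arrives at a 10.9 kcal/mol barrier in electronic energy above the separated molecules at ωB97M-V/def2-TZVP//B3LYP-D3(BJ)/ma-def2-SVP (with p functions on hydrogen) in a conductor-like polarizable continuum model of water. And where does the step end? On the far side stands a reaction energy that comes to 4.3 kcal/mol in electronic energy between the separate, relaxed molecules of the two sides at ωB97M-V/def2-TZVP//B3LYP-D3(BJ)/ma-def2-SVP (with p functions on hydrogen) in a conductor-like polarizable continuum model of water.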